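`[Cl:4][C:9][Cl:2].[CH:7]#[CH:8]`

On one side of both reactions stands `[Cl:4][C:9][Cl:2]`, in which C9 bears Cl4 and Cl2 and no other atom. On the other side stands a triple bond between C7 and C8. In the hydrogen member this partner is `[CH:7]#[CH:8]`, with a hydrogen on each of C7 and C8. In the methyl member it is `[CH:7]#[C:8]C`, where C7 keeps its hydrogen and a methyl group takes the place of the hydrogen on C8. C9-C7 and C9-C8 are the two bonds that form, and the products are `[Cl:4][C:9]1([Cl:2])[CH:7]=[CH:8]1` and `C[C:8]1=[CH:7][C:9]1([Cl:4])[Cl:2]`. The one change sits directly on C8, an atom that gains a bond.

From these structures the forecaster reasoned that the alkyne would act as the nucleophilic partner toward an electrophilic carbene. A methyl group on the triple bond should make it a better electron donor. It should also stabilise the positive charge expected to build on the alkyne carbons as the carbene approaches. The forecaster concluded that the methyl member would have the lower barrier, by the gap to be expected from one alkyl group in an electrophilic addition.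

The level is ωB97M-V/def2-TZVP//B3LYP-D3(BJ)/def2-SVP in the gas phase and the energies are given in electronic energy, unless something else is named; a barrier is counted from the separated molecules. The blind forecast that the methyl member would have the lower barrier holds: the barrier in electronic energy above the separated molecules at ωB97M-V/def2-TZVP//B3LYP-D3(BJ)/def2-SVP in the gas phase for the hydrogen member, 6.8 kcal/mol, is higher than that for the methyl member, 4.2 kcal/mol. On the size of the gap, the blind forecast of 2.0 kcal/mol for the gap by which the methyl member would lie below the other, both barriers taken in electronic energy above the separated molecules at ωB97M-V/def2-TZVP//B3LYP-D3(BJ)/def2-SVP in the gas phase, came out 0.6 kcal/mol too small, which counts as a hit.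

Read from one member to the other, the barrier in electronic energy above the separated molecules at ωB97M-V/def2-TZVP//B3LYP-D3(BJ)/def2-SVP in the gas phase of the methyl member lies 2.6 kcal/mol below that of the hydrogen member.

What do the two transition states look like? The methyl group stands on C8. The bond to ask about next is C9-C8. In the optimised structures, C9-C8 at the transition state of the methyl member, 2.11 Å, is shorter than that bond at the transition state of the hydrogen member, 2.64 Å. For the other forming bond, C9-C7 at the transition state of the hydrogen member, 2.11 Å, is shorter than that bond at the transition state of the methyl member, 2.54 Å.

By bond order is meant the Wiberg bond order in the IAO basis, at B3LYP-D3(BJ)/def2-SVP. What do the two forming bonds show on that measure? The two members are about the same in the mean share of their change in bond order that the two forming bonds have made and the synchronicity, all at the transition state. Within the methyl member, C9-C8 and C9-C7 are about equally far along at the transition state of the methyl member. As for the position on the path, the transition state is early in both members.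

Where does the step end? The reaction energy in electronic energy between the separate, relaxed molecules of the two sides at ωB97M-V/def2-TZVP//B3LYP-D3(BJ)/def2-SVP in the gas phase for the hydrogen member, -64.9 kcal/mol, is higher than that for the methyl member, -66.7 kcal/mol.

Does the C9-C7 distance at the transition state go along with the barrier here?

In this pair the lower barrier in electronic energy above the separated molecules at ωB97M-V/def2-TZVP//B3LYP-D3(BJ)/def2-SVP in the gas phase goes with the longer C9-C7 distance at the transition state.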